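Given the step `[CH3:8][OH:6].C/[N:3]=[CH:7]/CC(F)(F)F>>[CH2:8]=[O:6].C[NH:3][CH2:7]CC(F)(F)F`, how high is the barrier, and what does the transition state look like?

On seeing these structures, the forecaster thought that two hydrogens would travel at once, H8 from C8 to C7 and H6 from O6 to N3. As drawn, from left to right, this step is an uncatalysed transfer of two hydrogens from an alcohol to an imine. Partner A is `[CH3:8][OH:6]`, which bears H8, H6, O6 and C8, and partner B is `C/[N:3]=[CH:7]/CC(F)(F)F`, which bears N3 and C7. Reading the drawing gives the changes: H8-C7 and H6-N3 form, while H8-C8 and O6-H6 break. The carbon of partner A ends up in a carbonyl group, and the nitrogen of partner B ends up in an amine.

Let us follow what the forecaster made of that. The forecaster reasoned that the carbon of partner A would be a poor source of hydride because it carried no donating substituent. It judged that the carbonyl product would be poorly stabilized. It thought that C7 would be only moderately electrophilic. It reasoned that the trifluoromethyl group should pull electron density away from C7 and should lower the cost of hydride arrival somewhat. It guessed a figure for the barrier because both hydrogens would have to pass through partly formed bonds at once. The forecaster reasoned that N3 would become strongly basic only as C7 took up H8. It expected the motion of H8 to be more advanced than the motion of H6. It expected O6-H6 to be stretched yet fairly intact, and it expected the new H6-N3 bond to be still long. The forecaster assumed a roughly thermoneutral exchange, and it concluded that the transition state should sit near the middle of the path.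

Now we can turn to the calculation, and one thing needs settling at the outset: does anything stop on the way? The path runs in one stage. The saddle point on that path has a single imaginary frequency of 1121i cm-1. Which bonds carry that motion? Of the stretching of the four forming and breaking bonds in the imaginary mode, O6-H6 makes up 35%, and of the stretching of the four forming and breaking bonds in the imaginary mode, H8-C7 makes up 27%.

Let us take the bonds one at a time, the way you would at the board. Start with H6, the hydrogen on oxygen. In partner A the calculation has O6-H6 measuring 0.98 Å at the reactant end of the path and then O6-H6 measuring 1.35 Å at the transition state. The forecast of 1.12 Å for O6-H6 came out 0.23 Å too short. Stay with the same hydrogen and look at where it is going. The amine has H6-N3 measuring 1.02 Å at the product end of the path, and the saddle point has H6-N3 measuring 1.15 Å at the transition state. The forecast of 1.40 Å for H6-N3 came out 0.25 Å too long.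

Now turn to H8, the hydrogen that travels between the two carbons. In partner A there is H8-C8 measuring 1.11 Å at the reactant end of the path, and then comes H8-C8 measuring 1.28 Å at the transition state. At the receiving carbon the computed structure has H8-C7 measuring 1.53 Å, and then comes H8-C7 measuring 1.11 Å at the product end of the path.

Distances alone leave open how far each bond has come, and for that we need a second measure. The bond orders are of Wiberg's kind, in the IAO basis and the charges are IAO charges, at B3LYP-D3(BJ)/def2-SVP. The bond order of O6-H6 at the transition state, 0.30, is smaller than that of H8-C8, 0.59, and the bond order of H8-C7 at the transition state, 0.33, is smaller than that of H6-N3, 0.59. Along the path C8-O6 rises to a double bond and C7-N3 drops to a single bond. The saddle point has a C8-O6 bond order of 1.32 at the transition state and a C7-N3 bond order of 1.42. Now put the four changing bonds on one scale. O6-H6 has covered 63% of the way to its product bond order, and H6-N3 has covered 62% of the way to its product bond order. H8-C8 has covered 38% of the way to its product bond order, and H8-C7 has covered 36% of the way to its product bond order. The forecast that H8 would be more advanced than H6 does not hold. On average the four forming and breaking bonds stand at 50% of their change in bond order, and the calculation adds a synchronicity of 0.83 at the transition state. The blind forecast that the transition state would be central holds: the transition state is central.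

That leaves the energy, and for energy we need a convention: barriers are counted from the complex of the two partners; unless something else is named they are given in electronic energy with zero-point energy, in the gas phase, at M06-2X/def2-TZVP//B3LYP-D3(BJ)/def2-SVP. Pulling the two partners into the shape of the saddle point has a price. The electronic distortion energy of partner A at B3LYP-D3(BJ)/def2-SVP in the gas phase, 60.1 kcal/mol, is larger than that of partner B, 11.5 kcal/mol. Set against it is an electronic interaction energy of -51.8 kcal/mol between the two distorted partners at the transition state at B3LYP-D3(BJ)/def2-SVP in the gas phase. Between the two ends, the calculation has a 3.6 kcal/mol reaction energy in electronic energy with zero-point energy between the minima at the two ends of the path at M06-2X/def2-TZVP//B3LYP-D3(BJ)/def2-SVP in the gas phase. Now back to your opening question, how high the climb is. On the geometries optimised at B3LYP-D3(BJ)/def2-SVP, the saddle point's and those of the minima on both sides, the barrier in electronic energy with zero-point energy above the complex of the two partners in the gas phase comes to 30.7 kcal/mol at B3LYP-D3(BJ)/def2-SVP, 31.8 kcal/mol at B3LYP-D3(BJ)/def2-TZVP, 35.7 kcal/mol at M06-2X/6-311+G(d,p), 34.7 kcal/mol at ωB97X-D/6-311+G(d,p) and 35.4 kcal/mol at M06-2X/def2-TZVP. The blind forecast of 34.0 kcal/mol for the barrier in electronic energy with zero-point energy above the complex of the two partners at M06-2X/def2-TZVP//B3LYP-D3(BJ)/def2-SVP in the gas phase came out 1.4 kcal/mol too low, which counts as a hit.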